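Which bonds have to be made and broken in `C[Si](C)(C)O/[C:3](=[CH:9]/[O:6][C:7](C)=O)[C:8](C)=[O:5]>>C[Si](C)(C)O/[C:3]([CH:9]=[O:6])=[C:8](\C)[O:5][C:7](C)=O`? You make O5-C7 and you break O6-C7. The step drawn here, read from left to right, is a 1,5-shift of an acyl group between the two oxygens of an enol ester of a 1,3-dicarbonyl compound.

What does the reactant look like around those atoms? Start at C7, the carbonyl carbon of an acetyl group: it carries a methyl group and its own carbonyl oxygen, and its remaining bond goes to O6. O6 is the ester oxygen on C9. C9 carries one hydrogen and stands in a double bond to C3. C3 carries a trimethylsilyloxy group and a single bond to C8. C8 carries a methyl group and is a ketone carbon, with O5 doubly bonded to it. So O5 and O6 are the two ends of one open chain, O5, C8, C3, C9, O6, and neither structure as drawn holds a ring.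

Where do the double bonds go? They change along that chain, in the same step: C8-C3 rises to a double bond, C9-O6 rises to a double bond, O5-C8 drops to a single bond and C3-C9 drops to a single bond.

What is new in the product? O5 now bears the acetyl group and links it to C8, and C9 with O6 is an aldehyde group standing on C3. The trimethylsilyloxy group stays on C3, and you will find neither its oxygen nor its silicon in any bond that changes.

Electronic energies in the gas phase, barriers from the reactant at its lowest located minimum; both levels on geometries from B3LYP-D3(BJ)/def2-SVP. 18.6 kcal/mol at B3LYP-D3(BJ)/def2-SVP, 19.3 kcal/mol at ωB97M-V/def2-TZVP: this step's barrier moves by +0.7 kcal/mol between the two. Among the 160 steps of its class computed alike the median move is +1.8 kcal/mol; between +1.0 kcal/mol and +2.9 kcal/mol lie eight of ten: this step lies under the lower end of that span. A next step of this class computed alike: its barrier at B3LYP-D3(BJ)/def2-SVP plus the class's median, give or take 1.1 kcal/mol, is what to expect at ωB97M-V/def2-TZVP: it held in eight of ten or more of these steps. For this step the sum is 20.4 kcal/mol and the barrier at ωB97M-V/def2-TZVP 19.3 kcal/mol: 1.1 kcal/mol apart, within the allowance.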